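The question asks which bonds change between the labelled atoms in `CC(=O)[C:9]#[N+:7][O-:8].C/[N:5]=[CH:2]/CCC#N>>CC(=O)[C:9]1=[N:7][O:8][C@H:2](CCC#N)[N:5]1C`, and where the barrier of this step stands among the steps of its class.

In `CC(=O)[C:9]#[N+:7][O-:8]`, the reacting carbon C9 carries an acetyl group, whose carbonyl carbon stands directly next to C9. C9 is triply bonded to N7, which has a formal positive charge, and N7 bears O8, which has a formal negative charge. In `C/[N:5]=[CH:2]/CCC#N`, N5 carries a methyl group and is doubly bonded to C2. C2 carries one hydrogen and a chain of two methylene groups ending in a cyano group. The step drawn here, read from left to right, is a 1,3-dipolar cycloaddition of a nitrile oxide to an imine.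

Two bonds form. C9-N5 joins the carbon end of the nitrile oxide to the imine nitrogen, and O8-C2 joins the oxygen end of the nitrile oxide to the imine carbon. C9-N7, a triple bond as drawn in the reactant, is a double bond in the product, and N5-C2 drops to a single bond. N7-O8 is drawn as a single bond on both sides. The acetyl group, the methyl group and the chain hold none of the bonds that change, and each stays on its own atom.

New in `CC(=O)[C:9]1=[N:7][O:8][C@H:2](CCC#N)[N:5]1C` is a five-membered ring, and the formal charges on N7 and O8 are gone. C2 now bears oxygen, nitrogen, hydrogen and the chain, and is drawn as a stereocentre. N5 now bears three single bonds, and C9 bears N5, the double bond to N7 and the acetyl group.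

Gas phase, electronic energies, barriers from the separated molecules; the geometries come from B3LYP-D3(BJ)/def2-SVP.

From M06-2X/def2-TZVP to ωB97M-V/def2-TZVP this step's barrier goes from 11.7 kcal/mol to 9.2 kcal/mol: by -2.5 kcal/mol.

The class's own record, 57 steps computed alike: a median move of -2.5 kcal/mol, eight of ten from -3.3 kcal/mol to -1.6 kcal/mol: this step lies inside that span.

In eight of ten or more of these steps the class's median, added to the barrier at M06-2X/def2-TZVP, gave the barrier at ωB97M-V/def2-TZVP to within 0.9 kcal/mol: on a next step of the class computed alike allow for that much.

On this step itself 11.7 kcal/mol with the median added gives 9.2 kcal/mol, 0.0 kcal/mol from the 9.2 kcal/mol at ωB97M-V/def2-TZVP: within that allowance; with nothing added the two barriers lie 2.5 kcal/mol apart; this step is one of the 57 steps counted.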